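`CC(=O)[N-:3]/[N+:6](C)=[N:4]/C.C1CC1[CH:5]=[CH2:1]`

How high is the barrier for this ring closure, and does the figure differ from one set of surroundings to another?

Start with the ring of five reacting atoms at the transition state, N3, N6, N4, C5 and C1, and read them off the reaction as drawn: `CC(=O)[N-:3]/[N+:6](C)=[N:4]/C.C1CC1[CH:5]=[CH2:1]>>CC(=O)[N:3]1[N:6](C)[N:4](C)[C@@H:5](C2CC2)[CH2:1]1`. The molecule on the left is an open chain of three nitrogens. N3 at one end carries the acetyl group and a formal negative charge. N6 in the centre carries a methyl group and a formal positive charge. N4 at the other end carries the second methyl group and is joined to N6 by a double bond. The molecule on the right is an alkene with a cyclopropyl group: C5 is the carbon that bears this group, and C1 is the terminal methylene carbon.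

Now take the two ends of the chain. N4 has to reach C5, and N3 has to reach C1. N4-C5 forms, and N3-C1 forms. N4-N6 drops to a single bond, and C5-C1 drops to a single bond. Walk around the product: N3 is bonded to N6, N6 to N4, N4 to C5, C5 to C1, and C1 back to N3, so the product has a saturated five-membered ring. The product as drawn bears no formal charges. The acetyl group stays on N3, each methyl group stays on its nitrogen, and the cyclopropyl group stays on C5 with its three-membered ring intact. C5 now bears four different groups, and the product is drawn with one defined configuration at that carbon. The transition state of this step is exo. With the bonds in hand, we can turn to the height of the pass.

Energies are electronic, at B3LYP-D3(BJ)/def2-SVP; the barrier is counted from the complex of the two partners; each number in a solvent rests on single points at the gas-phase geometries and is set against the gas phase; 0.5 kcal/mol or less counts as about the same. For this step the calculation gives a barrier of 10.8 kcal/mol in the gas phase. Acetonitrile raises the barrier by 1.0 kcal/mol in the conductor-like model and raises it by 0.7 kcal/mol in SMD. Toluene raises the barrier by 0.5 kcal/mol in the conductor-like model and raises it by 0.2 kcal/mol in SMD: both count as about the same as in the gas phase. In the conductor-like model the barrier comes out about the same in acetonitrile and in toluene: 0.5 kcal/mol apart. The charges are IAO charges. The labelled atoms are the three chain nitrogens N3, N6 and N4 and the two alkene carbons C5 and C1, and at them N4-C5 and N3-C1 form, and N4-N6 and C5-C1 drop to a single bond. At the transition state the labelled atoms bear 0.31 e less charge, signs aside, than at the reactant end of the path. Take 100 steps computed alike whose labelled atoms bear over 0.10 e less charge, signs aside, at the transition state: acetonitrile in the conductor-like model lowers the barrier in 30 of them, leaves it about the same in 35 and raises it in 35; this step is among the 35 with the higher barrier; in SMD acetonitrile raises this step's barrier.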